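The first thought on seeing these two molecules would be to ask which end of each one meets which end of the other. Drawn from left to right, the step is `C[C:4](C)=[S+:7][O-:3].CC[C:8]#[C:9]C(=O)OC>>CC[C:8]1=[C:9](C(=O)OC)[C:4](C)(C)[S:7][O:3]1`. As drawn, from left to right, this step is a 1,3-dipolar cycloaddition of a sulfine (a thiocarbonyl oxide) to an alkyne. Partner A is `C[C:4](C)=[S+:7][O-:3]`, which bears O3, C4 and S7, and partner B is `CC[C:8]#[C:9]C(=O)OC`, which bears C8 and C9.

On the drawing, O3 and C4 are the two outer atoms of partner A, with S7 between them, and C4 bears two methyl groups. In partner B, C8 carries the ethyl group and C9 carries the ester group. The new bonds are C4-C9 and O3-C8, and they close a ring of five atoms in the product: C4, S7, O3, C8 and C9. C4-S7 drops to a single bond, and C8-C9 drops from a triple to a double bond.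

The forecaster reasoned that the ester group would make C8 the electrophilic end of the triple bond. It reasoned that O3 would carry most of the negative charge of partner A, so O3-C8 should be the shorter of the two forming bonds at the transition state. C4-C9 should stay longer, with the two methyl groups on C4 and a weaker pull from C9 holding it back. The forecaster judged that a sulfine would be a reactive dipole and that an activated alkyne would be a good partner. The barrier should therefore sit beneath those of unactivated alkynes. The methyl groups on C4 and the ester on the carbon that C4 attacks should raise it a little. The transition state should come midway along the path.

Now to the computed structure. The saddle point has a single imaginary frequency of 387i cm-1. The contact between the two carbons shows a C4-C9 distance of 2.39 Å at the transition state. The forecast of 2.35 Å for C4-C9 was 0.04 Å too short, which counts as a hit. On the oxygen side the structure has an O3-C8 distance of 1.96 Å. The forecast of 2.10 Å for O3-C8 was 0.14 Å too long, which counts as a hit. In the finished ring the two new bonds stand at a C4-C9 distance of 1.53 Å at the product end of the path and an O3-C8 distance of 1.35 Å.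

How far have the bonds come at the saddle point? By bond order is meant the Wiberg bond order in the IAO basis, by charge the IAO charge, at B3LYP-D3(BJ)/def2-SVP. Among the new bonds we find C4-C9 with a bond order of 0.25 at the transition state and O3-C8 with a bond order of 0.38. The bonds already present in the two molecules come as C4-S7 with a bond order of 1.34, C9-C8 with a bond order of 2.32 and S7-O3 with a bond order of 1.10. C4-C9 has made 26% of its change in bond order, and O3-C8 has made 34% of its change in bond order. On average the two forming bonds stand at 30% of their change in bond order, and the structure has a synchronicity of 0.87 at the transition state. The blind forecast that the transition state would be central does not hold: this is an early transition state.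

Next comes the cost of the step. Energies are given in electronic energy at PBE0-D3(BJ)/def2-TZVP//B3LYP-D3(BJ)/def2-SVP in the gas phase, unless something else is named, and a barrier is counted from the separated molecules. Over the whole reaction the calculation finds a reaction energy in electronic energy between the separate, relaxed molecules of the two sides at PBE0-D3(BJ)/def2-TZVP//B3LYP-D3(BJ)/def2-SVP in the gas phase that comes to -55.7 kcal/mol. On the orbital side there is a gap of 5.4 eV from the HOMO of partner A to the LUMO of partner B at B3LYP-D3(BJ)/def2-SVP, beside a gap of 5.6 eV from the HOMO of partner B to the LUMO of partner A at B3LYP-D3(BJ)/def2-SVP. Bringing the two molecules to the shape of the saddle point has its own account: the 13.7 kcal/mol of electronic energy to distort partner A, the 12.5 kcal/mol of electronic energy to distort partner B and the electronic interaction energy of -19.3 kcal/mol between them add up to the barrier of 6.9 kcal/mol in electronic energy above the separated molecules at B3LYP-D3(BJ)/def2-SVP in the gas phase.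

Last comes the height of the climb across the methods. Keeping the structures of the saddle point and of the minima on both sides as B3LYP-D3(BJ)/def2-SVP gave them, the barrier in electronic energy above the separated molecules in the gas phase is 6.9 kcal/mol at B3LYP-D3(BJ)/def2-SVP, 18.0 kcal/mol at M06-2X/def2-TZVP, 6.6 kcal/mol at PBE0-D3(BJ)/def2-SVP, 15.0 kcal/mol at ωB97X-D/6-311+G(d,p) and 15.0 kcal/mol at PBE0-D3(BJ)/def2-TZVP. The blind forecast of 20.0 kcal/mol for the barrier in electronic energy above the separated molecules at PBE0-D3(BJ)/def2-TZVP//B3LYP-D3(BJ)/def2-SVP in the gas phase was 5.0 kcal/mol too high.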